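Start at the reactant end, with every bond still as drawn. The molecule is `C/[C:7](=[N:1]\N)[C:9](N)=[N+:4]=[N-:5]`, an open chain. C7 carries a methyl group and is double-bonded to N1, and N1 carries an amino group. Next along the chain is C9, which has an amino group of its own and the diazo unit: C9 is double-bonded to N4, which bears the positive formal charge, and N4 is double-bonded to the terminal N5, which bears the negative one. The product is `C[c:7]1[n:1](N)[n:5][n:4][c:9]1N`, a ring of five atoms made of N1, C7, C9, N4 and N5.

Reading one drawing against the other, only one new bond is needed. N1-N5 forms, and that joins the two ends of the chain. Nothing breaks. The remaining atoms of the ring are already linked in the reactant, so the rest of the change is a reshuffling of bond orders inside the new ring, and the reacting atoms at the transition state form that same ring of five.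

That leaves a handful of practical questions. How far apart are N1 and N5 at the start of the stretch in which the bonds change, and what has the molecule paid in energy there? Where on the path does the top lie, and what does the new bond look like there? How high is the top, and does a second method give another height? Does the ring close in one go?

Two conventions are needed to follow the path. On energies, what follows is electronic energy at B3LYP-D3(BJ)/def2-SVP in the gas phase wherever nothing else is named, with each barrier counted from the minimum at the reactant end of the path. On bonding, by bond order is meant the Wiberg bond order in the IAO basis, by charge the IAO charge.

The thing to watch is the gap between the amino-bearing N1 and the terminal diazo nitrogen N5. The calculation finds that at 2% of the stretch of the path in which the bonds change the electronic energy at B3LYP-D3(BJ)/def2-SVP in the gas phase is 5.9 kcal/mol above the minimum at the reactant end of the path, with N1-N5 at 2.56 Å (bond order 0.13).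

Next, go on to the place where the energy stops climbing, and look at the same pair of atoms again. According to the calculation, the transition state lies at 26% of the stretch of the path in which the bonds change. At that place on the path, at 26% of the stretch of the path in which the bonds change the electronic energy at B3LYP-D3(BJ)/def2-SVP in the gas phase is 7.4 kcal/mol above the minimum at the reactant end of the path, with N1-N5 at 2.26 Å (bond order 0.29). As a verdict on that position, judged by how far the bond changes have come, the transition state is early.

How much further along does the new bond reach the midpoint of its change? The calculation puts it this way: N1-N5 is half changed at 59% of the stretch of the path in which the bonds change. As for whether the closure comes in parts, the path has a single stage.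

What remains is the height of the top. For the path itself the calculation gives a barrier of 7.4 kcal/mol in electronic energy above the minimum at the reactant end of the path at B3LYP-D3(BJ)/def2-SVP in the gas phase. With the second method on the same geometries it gives a barrier of 8.7 kcal/mol in electronic energy above the minimum at the reactant end of the path at ωB97M-V/def2-TZVP//B3LYP-D3(BJ)/def2-SVP in the gas phase.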